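The first reactant in `COC(=O)[N-:1][N+:6](C)=[CH2:7].[CH:9]#[CH:2]>>COC(=O)[N:1]1[N:6](C)[CH2:7][CH:9]=[CH:2]1` carries a methoxycarbonyl group on N1, the nitrogen with the formal negative charge, and a methyl group on N6, the nitrogen with the formal positive charge. The step drawn here, read from left to right, is a 1,3-dipolar cycloaddition of an azomethine imine to an alkyne. N1 is singly bonded to N6 and N6 is doubly bonded to C7, a methylene carbon with two hydrogens and no further substituent, in an open chain. The second reactant is ethyne, whose carbons C9 and C2 share a triple bond and carry one hydrogen each. The product is a neutral five-membered ring with two adjacent nitrogen atoms and one carbon-carbon double bond. Two bonds are new on the product side: C7-C9 joins the methylene carbon to one alkyne carbon, and N1-C2 joins the anionic nitrogen to the other. No bond is gone outright. C7-N6 drops to a single bond, and C9-C2, triple in the alkyne, is the double bond of the ring. Neither N1 nor N6 bears a formal charge in the product, where C7 stands between N6 and C9. Both levels are run on one set of geometries, from B3LYP-D3(BJ)/def2-SVP; a reaction energy is the difference between the separate, relaxed molecules of the two sides; the comparison is of electronic energies in the gas phase. The reaction energy of this step is -65.3 kcal/mol at M06-2X/def2-TZVP, -68.0 kcal/mol at ωB97M-V/def2-TZVP; the shift is -2.7 kcal/mol. Within the class, over 137 counted steps, the median shift is -3.2 kcal/mol and eight of ten fall between -4.0 kcal/mol and -2.5 kcal/mol; this step is among those counted and lies inside that span. For a further step of this class, the class's rule gives that step's reaction energy at ωB97M-V/def2-TZVP as the one at M06-2X/def2-TZVP less 3.2 kcal/mol, give or take 0.8 kcal/mol, as far as that span reaches from the median; that margin is on the change of level alone. For this step the rule yields -65.3 kcal/mol less 3.2 kcal/mol, that is -68.5 kcal/mol; at ωB97M-V/def2-TZVP the calculation gives -68.0 kcal/mol, 0.5 kcal/mol away, inside the margin.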